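`CCC[C:9](=[CH2:7])[N-:1][N+:6]#[C:3]c1ccccc1`

A: Take the groups around the reacting atoms. C3 carries a phenyl ring and is triply bonded to N6, which bears the formal positive charge, while N1 bears the negative one. C9 carries a propyl chain and is doubly bonded to C7, a bare methylene end.

B: Draw the whole step for me.

A: As drawn, it runs `CCC[C:9](=[CH2:7])[N-:1][N+:6]#[C:3]c1ccccc1>>CCC[C:9]1=[N:1][N:6]=[C:3](c2ccccc2)[CH2:7]1`.

B: And its name?

A: As drawn, from left to right, this step is a 1,5-electrocyclisation of an N-vinyl nitrile imine.

B: Which bonds change in the drawing?

A: C3-C7 forms. N1-C9 rises to a double bond, C9-C7 drops to a single bond, and the triple bond C3-N6 becomes a double bond. The product holds a five-membered ring.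

B: How high is the saddle point on that path? And what happens to the number when we change the kind of energy, or the place where the count starts?

A: Start with the bare case: what follows is electronic energy at ωB97M-V/def2-TZVP on geometries from B3LYP-D3(BJ)/def2-SVP in the gas phase wherever nothing else is named, with each barrier counted from the reactant at its lowest located minimum. The closure of C3-C7 faces a barrier of 13.3 kcal/mol in electronic energy above the reactant at its lowest located minimum at ωB97M-V/def2-TZVP//B3LYP-D3(BJ)/def2-SVP in the gas phase.

B: And with the zero-point term added?

A: The step then has a barrier of 12.7 kcal/mol in electronic energy with zero-point energy above the reactant at its lowest located minimum at ωB97M-V/def2-TZVP//B3LYP-D3(BJ)/def2-SVP in the gas phase.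

B: What is the enthalpy of activation, strictly?

A: It is the heat taken up at constant pressure on going from the reactant to the saddle point. The calculation gives a barrier of 12.0 kcal/mol in enthalpy above the reactant at its lowest located minimum at ωB97M-V/def2-TZVP//B3LYP-D3(BJ)/def2-SVP in the gas phase. Taken on its own, going from electronic energy to enthalpy at B3LYP-D3(BJ)/def2-SVP in the gas phase lowers the barrier, counted from the reactant at its lowest located minimum, by 1.3 kcal/mol.

B: Now free energy?

A: Here the step has a barrier of 14.2 kcal/mol in free energy (harmonic, 1 atm) above the reactant at its lowest located minimum at ωB97M-V/def2-TZVP//B3LYP-D3(BJ)/def2-SVP in the gas phase. Going from electronic energy to free energy (harmonic, 1 atm) at B3LYP-D3(BJ)/def2-SVP in the gas phase moves the barrier, counted from the reactant at its lowest located minimum, by 0.9 kcal/mol, which counts as about the same.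

B: What does the treatment of the low modes do?

A: That version of the step shows a barrier of 13.6 kcal/mol in free energy (low modes after Grimme, 1 atm) above the reactant at its lowest located minimum at ωB97M-V/def2-TZVP//B3LYP-D3(BJ)/def2-SVP in the gas phase.

B: And the standard state?

A: The harmonic treatment comes to a barrier of 14.2 kcal/mol in free energy (harmonic, 1 M) above the reactant at its lowest located minimum at ωB97M-V/def2-TZVP//B3LYP-D3(BJ)/def2-SVP in the gas phase. The Grimme treatment comes to a barrier of 13.6 kcal/mol in free energy (low modes after Grimme, 1 M) above the reactant at its lowest located minimum at ωB97M-V/def2-TZVP//B3LYP-D3(BJ)/def2-SVP in the gas phase.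

B: Where else can the count start?

A: The minimum at the end of the path is a starting point of its own. Counted from it, the step has a barrier of 13.3 kcal/mol in electronic energy above the minimum at the reactant end of the path at ωB97M-V/def2-TZVP//B3LYP-D3(BJ)/def2-SVP in the gas phase.

B: Where does the step lead?

A: The step has a reaction energy in electronic energy between the minima at the two ends of the path at B3LYP-D3(BJ)/def2-SVP in the gas phase that comes to -40.0 kcal/mol. The step shows a reaction energy in electronic energy between the minima at the two ends of the path at ωB97M-V/def2-TZVP//B3LYP-D3(BJ)/def2-SVP in the gas phase that comes to -51.0 kcal/mol.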